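At the reactant end of the path no bond has started to change, and the two molecules on the left of `[CH:2]#[N+:7][S-:4].C[C:5](C)=[CH:3]c1cccc(F)c1>>C[C:5]1(C)[CH:2]=[N:7][S:4][C@@H:3]1c1cccc(F)c1` share no bond. As drawn, from left to right, this step is a 1,3-dipolar cycloaddition of a nitrile sulfide to an alkene.

The nitrile sulfide `[CH:2]#[N+:7][S-:4]` is a chain of three heavy atoms: C2, N7 and S4. C2 carries one hydrogen and no other group, and it is drawn with a triple bond to N7. N7 bears the formal positive charge. S4, at the far end of the chain, bears the formal negative charge and has no other neighbour. The alkene `C[C:5](C)=[CH:3]c1cccc(F)c1` has its double bond between C5 and C3, and three groups stand on that bond. C5 carries two methyl groups and no hydrogen. C3 carries one hydrogen and a benzene ring, and on that ring a fluorine atom stands meta to the carbon attached to C3.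

The two ends of the chain are the atoms that meet the alkene. C2 binds C5, the carbon with the two methyl groups, and S4 binds C3, the carbon with the aromatic ring. In the product `C[C:5]1(C)[CH:2]=[N:7][S:4][C@@H:3]1c1cccc(F)c1`, C2-C5 and S4-C3 are the two new bonds, and each joins an atom of one molecule to an atom of the other. Each molecule keeps its own connections: N7 remains bonded to C2 and to S4, and C5 remains bonded to C3. C5-C3 drops to a single bond. C2-N7, drawn triple in the reactant, is drawn double in the product. The formal charges on N7 and S4 are absent from the product.

Read around the product, the atoms C5, C2, N7, S4 and C3 form a five-membered ring of three carbons, one nitrogen and one sulfur. C5 now has four carbon neighbours: its two methyl groups, C2 and C3. C2 still carries its hydrogen. C3 bears four different groups, namely sulfur, C5, hydrogen and the fluorinated aromatic ring, and it is drawn with a defined configuration. S4 has two neighbours, N7 and C3.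

How far a bond has come means the share that it has made of its change in Wiberg bond order between the path's two ends; energies are electronic, at B3LYP-D3(BJ)/def2-SVP, in the gas phase, counted from the complex of the two partners. This step's barrier is 13.3 kcal/mol and its reaction energy -36.2 kcal/mol. The saddle point has C2-C5 at 2.19 Å (bond order 0.29) and S4-C3 at 2.96 Å (bond order 0.20). On the mean the two forming bonds have come 25% of their way at the saddle point; the 410 steps of its class computed alike show a median of 27%, eight of ten between 22% and 32%: this step lies inside that span. These steps split at their median reaction energy, -33.6 kcal/mol: the more downhill half has its saddle points at a median of 26%, the other half at 29%: in this class the bonds have come less far at the saddle points of the more downhill steps; this step is of the more downhill half. Three classes computed alike, in the order of their median reaction energies, each with that median and with the median of how far the bonds have come at its saddle points: this step's class, 410 steps: -33.6 kcal/mol, 27%; a hetero-Diels-Alder reaction of a heterodiene with an alkene, 165 steps: -29.0 kcal/mol, 35%; an azide-tetrazole ring closure, 382 steps: +0.9 kcal/mol, 36%. With the geometries unchanged, a better level, ωB97M-V/def2-TZVP, gives this step a barrier of 18.1 kcal/mol and a reaction energy of -45.1 kcal/mol. At ωB97M-V/def2-TZVP the median reaction energy for this step's class would be about -44 kcal/mol in place of -33.6 kcal/mol. At ωB97M-V/def2-TZVP the median reaction energy for the azide-tetrazole ring closure would be about -5 kcal/mol in place of +0.9 kcal/mol, so over half of the steps counted for it are downhill, not uphill.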